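Two bonds to silicon define `C[Si](C)(C)O[C:3]1=[CH:7][CH:4]=[CH:5][C@@H:1]1[SiH3:2]>>C[Si](C)(C)O[C:3]1=[CH:1][C@@H:5]([SiH3:2])[CH:4]=[CH:7]1`: Si2-C1 breaks and Si2-C5 forms. The silyl group leaves C1 and ends on C5, a carbon bonded to C1 in the reactant as drawn. The ring itself keeps its five carbons and its connections, and the reaction is an isomerisation between two substituted cyclopentadienes. In the reactant, C3 carries the trimethylsilyloxy group, C1 is the one saturated ring carbon and bears the silyl group and one hydrogen, and the ring double bonds lie between C3 and C7 and between C4 and C5. Each carbon keeps four bonds, and the double bonds shift with the silyl group. C5 holds one hydrogen, two ring neighbours and a double bond in the reactant. With the new bond to silicon, C5-C4 drops to a single bond. C1 without silicon holds one hydrogen and two ring neighbours. C1-C3 rises to a double bond. C3 now has its double bond to C1. C7-C3 drops to a single bond. C4 and C7 are each left with a free valence. C4-C7 rises to a double bond. All six changes belong to one step, with one saddle point between the two minima. The product `C[Si](C)(C)O[C:3]1=[CH:1][C@@H:5]([SiH3:2])[CH:4]=[CH:7]1` has C5 as its saturated ring carbon, with the silyl group and one hydrogen, and its ring double bonds lie between C1 and C3 and between C4 and C7. C1 now stands between C3 and C5, and the two substituted ring carbons are separated by it. Every bond of the trimethylsilyloxy group stays as it is. How high is the barrier for this one step?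

Energies are electronic, at B3LYP-D3(BJ)/def2-SVP; the barrier is counted from the minimum at the reactant end of the path; each number in a solvent rests on single points at the gas-phase geometries and is set against the gas phase; 0.5 kcal/mol or less counts as about the same. The calculation finds a barrier of 16.2 kcal/mol in the gas phase. With the conductor-like model, acetonitrile lowers the barrier by 0.2 kcal/mol; toluene lowers it by 0.1 kcal/mol: both count as about the same as in the gas phase. With SMD, acetonitrile lowers the barrier by 0.3 kcal/mol; toluene lowers it by 0.1 kcal/mol: both count as about the same as in the gas phase. For each solvent the two continuum models, the conductor-like one and SMD, give barriers within 0.5 kcal/mol of each other. By charge is meant the IAO charge. The labelled atoms are the five ring carbons C1, C3, C4, C5 and C7 and the silicon Si2 of the silyl group, and at them Si2-C1 breaks, Si2-C5 forms, C1-C3 rises to a double bond, C4-C7 rises to a double bond, C5-C4 drops to a single bond and C7-C3 drops to a single bond. At the transition state the labelled atoms bear about as much charge, signs aside, as at the reactant end of the path. In every 100 steps computed alike whose labelled atoms bear about as much charge, signs aside, at the transition state, acetonitrile in the conductor-like model lowers the barrier in 48, raises it in 17 and leaves it about the same in 35: this step belongs to the 35 with about the same barrier; in SMD acetonitrile leaves this step's barrier about the same.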